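In `[CH:8]#[N+:9][S-:6].[CH:5]#[CH:1]>>[cH:8]1[n:9][s:6][cH:1][cH:5]1` no bond has to be broken outright, and the bonds that have to be made are C8-C5 and S6-C1. The left side holds two molecules. `[CH:8]#[N+:9][S-:6]` is the nitrile sulfide, a chain of three atoms other than hydrogen: C8 carries one hydrogen and is triple-bonded to N9, N9 carries the formal positive charge and is singly bonded to S6, and S6 carries the formal negative charge. `[CH:5]#[CH:1]` is the alkyne, ethyne, with C5 triple-bonded to C1 and one hydrogen on each carbon. The right side is `[cH:8]1[n:9][s:6][cH:1][cH:5]1`, isothiazole, a five-membered ring of C8, N9, S6, C1 and C5 with no formal charge on any atom. The step drawn here, read from left to right, is a 1,3-dipolar cycloaddition of a nitrile sulfide to an alkyne.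

Read around the ring of the product, the atoms of the nitrile sulfide keep their drawn sequence, C8, N9, S6, and the two carbons of the alkyne span the gap between the ends of that chain. C8 gains C5 as a new neighbour through the new bond C8-C5, which joins carbon to carbon. S6 gains C1 as a new neighbour through the new bond S6-C1, which joins sulfur to carbon. Two bonds already present on the left change in order: C8-N9 and C5-C1. Each is drawn triple on the left and stands as a ring bond on the right, and each keeps its two atoms. The bond between nitrogen and sulfur is present on both sides, as are the three carbon-hydrogen bonds.

As for what the reacting atoms bear, C8, C5 and C1 each carry one hydrogen, and N9 and S6 carry none. No alkyl, aryl, ester or cyano group sits on or next to any of them, so the step as drawn involves the five ring atoms and three hydrogens and nothing else. C5 and C1 carry the same substituent, so the two ends of ethyne are equivalent as drawn and the labels alone tell them apart. Counting hydrogen, C8, C5 and C1 each go from two neighbours on the left to three on the right, S6 goes from one neighbour to two, and N9 has two neighbours on both sides.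

Counted from the complex of the two partners, the energies are electronic, at B3LYP-D3(BJ)/def2-SVP in the gas phase; how far a bond has come is measured by the share made of its change in Wiberg bond order from end to end of the path. 9.9 kcal/mol up to the saddle point, -82.6 kcal/mol from end to end of the path. At the saddle point C8-C5 measures 2.27 Å (bond order 0.24) and S6-C1 measures 2.87 Å (bond order 0.21). 18%: so far, on the mean, the two forming bonds have come at the saddle point; over 205 steps of the class, computed alike, the median is 18%, and the middle eight tenths run from 16% to 20%: this step lies inside that span. Of these steps the half with a reaction energy of -75.4 kcal/mol or under has its saddle points at a median of 17%, the other half at 19%: in this class the bonds have come less far at the saddle points of the more downhill steps; this step is of the more downhill half. Three classes computed alike, in the order of their median reaction energies, each with that median and with the median of how far the bonds have come at its saddle points: this step's class, 205 steps: -75.4 kcal/mol, 18%; a rearrangement of an isocyanide to a nitrile, 195 steps: -19.3 kcal/mol, 61%; a [1,5]-sigmatropic hydrogen shift, 508 steps: -3.4 kcal/mol, 49%. A next step of this step's class has 2 points to allow for around the class's median: eight of ten or more of its steps keep within that; less far the more downhill that next step is.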